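Question: for the one-step fragmentation `[H]/[N:5]=[N:2]\[C:6](=C)[CH2:4][OH:3]>>[O:3]=[CH2:4].C=[C:6]=[N:2][NH2:5]`, how high is the barrier, how long are the breaking bonds at the saddle point, and where along the path does the saddle point lie?

The forecaster could see the drawn structures, the bonds that change, the method and the medium. It could not see any energy, any optimised length or any bond order. What the drawings show is this. In `[H]/[N:5]=[N:2]\[C:6](=C)[CH2:4][OH:3]` the hydroxyl hydrogen H3 sits on O3, O3 is bonded to C4, C4 to C6, C6 to N2, and N2 is doubly bonded to N5. Counting H3, O3, C4, C6, N2 and N5, the reacting atoms can close a ring of six. N5-H3 forms. O3-H3 breaks and C4-C6 breaks. C4-O3 rises to a double bond, which gives `C=O`. C6-N2 rises to a double bond and N2-N5 drops to a single bond, which gives `C=[C:6]=[N:2][NH2:5]`, where C6 also keeps its double bond to the outer methylene carbon.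

From these structures the forecaster reasoned toward a barrier by comparison with the same kind of fragmentation in an all-carbon frame. It thought that a nitrogen end should accept the hydrogen more readily than a carbon end would. The forecaster argued, mistakenly, that a lone pair appearing on nitrogen in the product would steady the negative character growing at N5 while the hydrogen is in flight; in fact each nitrogen already has a lone pair in the reactant, and a lone pair does not steady negative charge on its own atom. It reasoned further that the carbon-carbon bond next to the nitrogen-nitrogen double bond should be weak and polarisable. The forecaster concluded that both features should bring the barrier below that of the all-carbon case. For the geometry the forecaster pictured the hydrogen as already moving off oxygen, so that O3-H3 would be stretched. It expected C4-C6 to be lengthened but still some way from broken. As to position, the saddle point was expected to be balanced between reactant and product character.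

Now the calculation, starting with the geometry. The oxygen-hydrogen bond begins with O3-H3 measuring 0.97 Å at the reactant end of the path, and the optimised saddle point has O3-H3 measuring 1.29 Å at the transition state. For this distance, the forecast of 1.20 Å for O3-H3 is 0.09 Å shorter than the calculated value and counts as a hit. On the other side of the hydrogen the saddle point shows N5-H3 measuring 1.21 Å, to be set beside N5-H3 measuring 1.02 Å at the product end of the path. The carbon-carbon bond starts from C4-C6 measuring 1.51 Å at the reactant end of the path and is found with C4-C6 measuring 1.97 Å at the transition state. The forecast of 2.10 Å for C4-C6 is 0.13 Å longer than the calculated value and counts as a hit.

The motion across the saddle point is characterised by a single imaginary frequency of 1251i cm-1. Within that mode, of the stretching of the three forming and breaking bonds in the imaginary mode, O3-H3 makes up 60%, and of the stretching of the three forming and breaking bonds in the imaginary mode, C4-C6 makes up 2%.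

The next question is how far each bond has come, and one convention is needed: by bond order is meant the Wiberg bond order in the IAO basis, by charge the IAO charge, at B3LYP-D3(BJ)/def2-SVP. In these terms O3-H3 stands at 57% of its change in bond order at the transition state, and N5-H3 stands at 56% of its change in bond order. For the carbon-carbon bond, C4-C6 stands at 53% of its change in bond order. Over the set, on average the three forming and breaking bonds stand at 55% of their change in bond order. Regarding the course of the reaction, the path runs in one stage, and along the path N5-H3 and C4-C6 change together. On the place of the saddle point along the path, the blind forecast that the transition state would be central holds: the transition state is central.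

The hydrogen in flight carries a charge of 0.34 e on H3 at the reactant end of the path and a charge of 0.29 e on H3 at the transition state. Its acceptor N5 has a charge of -0.21 e on N5 at the reactant end of the path and a charge of -0.33 e on N5 at the transition state.

Last come the energies, with their convention: unless something else is named, an energy here is an electronic energy at M06-2X/def2-TZVP on geometries from B3LYP-D3(BJ)/def2-SVP in the gas phase, and a barrier is counted from the minimum at the reactant end of the path. The two ends of the path are separated by a reaction energy in electronic energy between the minima at the two ends of the path at M06-2X/def2-TZVP//B3LYP-D3(BJ)/def2-SVP in the gas phase that comes to 16.0 kcal/mol. At the level of the geometries themselves the climb is a barrier of 43.1 kcal/mol in electronic energy above the minimum at the reactant end of the path at B3LYP-D3(BJ)/def2-SVP in the gas phase. A second single-point method yields a barrier of 51.1 kcal/mol in electronic energy above the minimum at the reactant end of the path at ωB97M-V/def2-TZVP//B3LYP-D3(BJ)/def2-SVP in the gas phase. The answer to the question of height is a barrier of 50.0 kcal/mol in electronic energy above the minimum at the reactant end of the path at M06-2X/def2-TZVP//B3LYP-D3(BJ)/def2-SVP in the gas phase. Against that number, the blind forecast of 36.0 kcal/mol for the barrier in electronic energy above the minimum at the reactant end of the path at M06-2X/def2-TZVP//B3LYP-D3(BJ)/def2-SVP in the gas phase lies 14.0 kcal/mol under the calculated value.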